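When someone quotes "the barrier" of this step, which number is that?

Start from the structures as drawn: `[F:3][C:4][F:5].CC(C)(c1cccc(Cl)c1)[C:7]#[CH:8]>>CC(C)(c1cccc(Cl)c1)[C:7]1=[CH:8][C@@:4]1([F:3])[F:5]`. On the left, C4 carries two fluorine atoms and nothing else. In the other molecule, C7 and C8 share a triple bond; C8 carries a hydrogen, and C7 is joined to a carbon that bears two methyl groups and a benzene ring with a chlorine on it. On the right, C4 is bonded to both C7 and C8, and those two are joined by a double bond. Two bonds form, C4-C8 and C4-C7. The product holds a three-membered ring. As drawn, from left to right, this step is an addition of a singlet carbene to an alkyne (a cyclopropene forms).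

One saddle point lies between the two sides. How high is it? Which kind of energy is being quoted? From which starting point does the count run?

Let us fix a reference. Barriers are counted from the separated molecules; unless something else is named they are given in electronic energy, in the gas phase, at ωB97M-V/def2-TZVP//B3LYP-D3(BJ)/def2-SVP. The calculation gives a barrier in electronic energy above the separated molecules at ωB97M-V/def2-TZVP//B3LYP-D3(BJ)/def2-SVP in the gas phase that comes to 12.2 kcal/mol.

Now walk through the kinds of energy, keeping that zero. Zero-point energy comes in with a barrier in electronic energy with zero-point energy above the separated molecules at ωB97M-V/def2-TZVP//B3LYP-D3(BJ)/def2-SVP in the gas phase that comes to 12.9 kcal/mol. Enthalpy comes next, with a barrier in enthalpy above the separated molecules at ωB97M-V/def2-TZVP//B3LYP-D3(BJ)/def2-SVP in the gas phase that comes to 12.5 kcal/mol.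

The free energy of activation is the difference in Gibbs free energy between the saddle point and the starting state, and it is the quantity that enters the rate constant in transition state theory. Here the step shows a barrier in free energy (harmonic, 1 atm) above the separated molecules at ωB97M-V/def2-TZVP//B3LYP-D3(BJ)/def2-SVP in the gas phase that comes to 24.1 kcal/mol. The treatment of the low modes is a choice as well, and the Grimme scheme brings a barrier in free energy (low modes after Grimme, 1 atm) above the separated molecules at ωB97M-V/def2-TZVP//B3LYP-D3(BJ)/def2-SVP in the gas phase that comes to 25.1 kcal/mol. The standard state is a further choice, and the harmonic treatment then gives a barrier in free energy (harmonic, 1 M) above the separated molecules at ωB97M-V/def2-TZVP//B3LYP-D3(BJ)/def2-SVP in the gas phase that comes to 22.2 kcal/mol. The Grimme treatment at that standard state gives a barrier in free energy (low modes after Grimme, 1 M) above the separated molecules at ωB97M-V/def2-TZVP//B3LYP-D3(BJ)/def2-SVP in the gas phase that comes to 23.2 kcal/mol.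

Up to here every count started from the separated molecules. The two partners can also form a complex, and that complex is a zero of its own. From there, the same saddle point stands at a barrier in electronic energy above the complex of the two partners at ωB97M-V/def2-TZVP//B3LYP-D3(BJ)/def2-SVP in the gas phase that comes to 14.8 kcal/mol. Free energy from that zero brings a barrier in free energy (harmonic, 1 atm) above the complex of the two partners at ωB97M-V/def2-TZVP//B3LYP-D3(BJ)/def2-SVP in the gas phase that comes to 17.1 kcal/mol. With the Grimme low modes, the step has a barrier in free energy (low modes after Grimme, 1 atm) above the complex of the two partners at ωB97M-V/def2-TZVP//B3LYP-D3(BJ)/def2-SVP in the gas phase that comes to 16.3 kcal/mol.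

How far apart do the two zeros lie? Counted from the complex of the two partners the barrier in electronic energy at B3LYP-D3(BJ)/def2-SVP in the gas phase is 4.3 kcal/mol higher than counted from the separated molecules. Keep basis-set superposition in mind: with a double-zeta basis, partners that sit close use each other's basis functions, so the complex and the saddle point both come out a few kcal/mol too low relative to the separated molecules.

Where does the step lead? The path shows a -53.4 kcal/mol reaction energy in electronic energy between the minima at the two ends of the path at B3LYP-D3(BJ)/def2-SVP in the gas phase. The path has a -48.4 kcal/mol reaction energy in electronic energy between the minima at the two ends of the path at ωB97M-V/def2-TZVP//B3LYP-D3(BJ)/def2-SVP in the gas phase.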